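In `CC[S@@+:1]([CH-:4]C)[CH2:9][CH3:3]>>CC[S:1][CH2:4]C.[CH2:9]=[CH2:3]`, H3-C4 has to form, while H3-C3 and C9-S1 have to break. A sceptic reads the drawing before trusting any energy. C4 carries the negative formal charge and S1 the positive one. H3 sits on C3, C3 is joined to C9, C9 to S1, and S1 to C4, so the hydrogen has to pass from one end of that chain to the other. C3-C9 rises to a double bond, and the two molecules that leave the path are the sulfide `CCSCC` and the alkene `C=C`.

As drawn, from left to right, this step is an alpha',beta elimination of a free sulfonium ylide over five centres, the ylide carbon taking the beta hydrogen, giving an alkene and a sulfide.

What has to be settled before any number can be trusted? First, where the structures come from. The saddle point and the minima on both sides were optimised at B3LYP-D3(BJ)/def2-SVP, and each further level here is a single point on those geometries. Then come the open questions. How high is the barrier at each level, what is the reaction energy, and how many kcal/mol separate each barrier from the one at the geometry's own level?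

Unless something else is named, an energy here is an electronic energy at B3LYP-D3(BJ)/def2-SVP in the gas phase, and a barrier is counted from the reactant at its lowest located minimum.

Begin with the geometry's own level, where the calculation finds a 10.3 kcal/mol barrier above the reactant at its lowest located minimum, in electronic energy at B3LYP-D3(BJ)/def2-SVP in the gas phase. For the step as a whole, it gives a reaction energy between the separate, relaxed molecules of the two sides, in electronic energy at B3LYP-D3(BJ)/def2-SVP in the gas phase that comes to -30.0 kcal/mol.

What comes out at B3LYP/6-31G(d)? A single point on these structures yields a 12.1 kcal/mol barrier above the reactant at its lowest located minimum, in electronic energy at B3LYP/6-31G(d)//B3LYP-D3(BJ)/def2-SVP in the gas phase. Across the step stands a reaction energy between the separate, relaxed molecules of the two sides, in electronic energy at B3LYP/6-31G(d)//B3LYP-D3(BJ)/def2-SVP in the gas phase that comes to -37.1 kcal/mol. Set beside the starting figure, from B3LYP-D3(BJ)/def2-SVP to B3LYP/6-31G(d)//B3LYP-D3(BJ)/def2-SVP the barrier, counted from the reactant at its lowest located minimum, rises by 1.8 kcal/mol; both barriers are in electronic energy in the gas phase.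

A sceptic then asks for a differently named level, and ωB97X-D/def2-SVP is next. Its single point returns a 14.6 kcal/mol barrier above the reactant at its lowest located minimum, in electronic energy at ωB97X-D/def2-SVP//B3LYP-D3(BJ)/def2-SVP in the gas phase. The two sides of the step are separated by a reaction energy between the separate, relaxed molecules of the two sides, in electronic energy at ωB97X-D/def2-SVP//B3LYP-D3(BJ)/def2-SVP in the gas phase that comes to -30.6 kcal/mol. Against the starting figure, from B3LYP-D3(BJ)/def2-SVP to ωB97X-D/def2-SVP//B3LYP-D3(BJ)/def2-SVP the barrier, counted from the reactant at its lowest located minimum, rises by 4.3 kcal/mol; both barriers are in electronic energy in the gas phase.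

One basis set remains to be checked: what does ωB97X-D/def2-TZVP give on the same structures? Here the saddle point stands at an 18.6 kcal/mol barrier above the reactant at its lowest located minimum, in electronic energy at ωB97X-D/def2-TZVP//B3LYP-D3(BJ)/def2-SVP in the gas phase. The step as a whole has a reaction energy between the separate, relaxed molecules of the two sides, in electronic energy at ωB97X-D/def2-TZVP//B3LYP-D3(BJ)/def2-SVP in the gas phase that comes to -27.9 kcal/mol. Measured against the starting figure once again, from B3LYP-D3(BJ)/def2-SVP to ωB97X-D/def2-TZVP//B3LYP-D3(BJ)/def2-SVP the barrier, counted from the reactant at its lowest located minimum, rises by 8.3 kcal/mol; both barriers are in electronic energy in the gas phase.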